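Which bonds have to be made and broken in `C[C:9]1=[C:7](C(F)F)[CH2:3][N:8]=[N:4][CH2:2]1>>C[C:9]([C:7](C(F)F)=[CH2:3])=[CH2:2].[N:8]#[N:4]`? Two bonds break, C3-N8 and C2-N4. No new connection between ring atoms forms, and the remaining changes fall on links already drawn, as changes of bond order.

As drawn, from left to right, this step is a retro-Diels-Alder loss of dinitrogen from a 3,6-dihydropyridazine to a diene.

What is the starting molecule? It is `C[C:9]1=[C:7](C(F)F)[CH2:3][N:8]=[N:4][CH2:2]1`, a six-membered ring of four carbons and two nitrogens. Walking round the ring from C9 gives C7, C3, N8, N4 and C2, and C2 closes back onto C9. The ring holds two double bonds, C7-C9 between carbons and N4-N8 between nitrogens, and these stand opposite each other across the ring.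

What sits at the atoms that react? C9 bears a methyl group and C7 bears a difluoromethyl group. C3 and C2 are methylene carbons with two hydrogens each, and each links a nitrogen to a carbon of the ring double bond. N8 and N4 bear no substituent. The two halves of the ring differ as drawn: C3 is attached to the carbon with the difluoromethyl group, and C2 to the carbon with the methyl group.

What is new in the products? The ring is gone and two molecules stand in its place. N4-N8 rises to a triple bond in dinitrogen, `N#N`, which holds no carbon. The open-chain diene `[CH2:2]=[C:9](C)[C:7](=[CH2:3])C(F)F` has two new double bonds: C3-C7 rises to a double bond and C9-C2 rises to a double bond, which makes C3 and C2 its terminal methylene ends. Between them, C7-C9 drops to a single bond.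

Counted from the reactant at its lowest located minimum; in this class one molecule passes through the saddle point; all at B3LYP-D3(BJ)/def2-SVP, geometries and harmonic frequencies too, as an ideal gas at 298.15 K and 1 atm. From electronic to Gibbs free energy a barrier adds three changes: zero-point energy, thermal enthalpy, and entropy times minus the temperature. A correction of -1.7 kcal/mol leads from 11.8 kcal/mol in electronic energy to 10.1 kcal/mol in free energy. In the 337 reactions counted for this class the median correction is -1.9 kcal/mol, four in five from -2.3 kcal/mol to -1.3 kcal/mol; here it lies inside that range. For a further reaction of the class: its electronic barrier less 1.9 kcal/mol, margin 0.6 kcal/mol: enough in at least four of five counted reactions. Here: 9.9 kcal/mol with the median correction, 10.1 kcal/mol by the calculation: 0.2 kcal/mol apart, inside the margin.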